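The sulfine `CC(C)/[CH:7]=[S+:8]/[O-:9]` carries an isopropyl group and one hydrogen on its carbon C7, and its chain of C7, S8 and O9 has S8 as the middle atom, drawn with a formal positive charge on S8 and a formal negative charge on O9. The alkene `C[C:4](C)=[CH:5]C(F)F` carries two methyl groups on C4, and one hydrogen and a difluoromethyl group on C5. The reaction as drawn is `CC(C)/[CH:7]=[S+:8]/[O-:9].C[C:4](C)=[CH:5]C(F)F>>CC(C)[C@@H:7]1[S:8][O:9][C@H:5](C(F)F)[C:4]1(C)C`. As drawn, from left to right, this step is a 1,3-dipolar cycloaddition of a sulfine (a thiocarbonyl oxide) to an alkene. This sulfine has two forms, and this step starts from the one with the larger group on carbon across from the oxygen; its barrier and reaction energy count from that form alone. Two bonds form in this step: C7-C4 joins the carbon of the sulfine to the alkene carbon with the two methyl groups, and O9-C5 joins the oxygen of the sulfine to the alkene carbon with the difluoromethyl group. C7-S8 drops to a single bond, and C4-C5 drops to a single bond. The product is a neutral ring of five atoms in which S8 and O9 stand next to each other; C4 now bears four carbon neighbours, and C7 and C5 are now stereocentres. B3LYP-D3(BJ)/def2-SVP, gas phase, for energies, geometries and harmonic frequencies alike; in this class two molecules meet at the saddle point, and both barriers count from the separated molecules. No vibration is ever at rest; what all of them keep at absolute zero is the zero-point energy, and its change enters the barrier. +1.7 kcal/mol: that is the correction of this step, whose barrier is 8.9 kcal/mol in electronic energy and 10.6 kcal/mol with zero-point energy. Four in five of 491 counted steps of the class show a correction from +1.3 kcal/mol to +1.8 kcal/mol, median +1.5 kcal/mol; this step's correction lies inside that range. Adding 1.5 kcal/mol to the electronic barrier of each of these steps gave the one with zero-point energy to within 0.3 kcal/mol in at least four cases in five: the margin to keep. Here: 10.4 kcal/mol by the sum, 10.6 kcal/mol by the calculation: 0.2 kcal/mol apart, inside the margin. Oxidised sulfur needs a larger basis than def2-SVP. On the same geometries the more reliable ωB97M-V/def2-TZVP gives this step an electronic barrier of 21.7 kcal/mol.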